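Which bonds change, and between which named atoms, in `C[O:7][C:3][CH2:8]C1CCC1>>C[O:7]/[CH:3]=[CH:8]\C1CCC1`? The methoxy group sits on C3 through O7, and the neighbouring carbon C8 carries the cyclobutyl group, H8 and a second hydrogen. The step drawn here, read from left to right, is a 1,2-shift of hydrogen in a singlet carbene. In the reactant `C[O:7][C:3][CH2:8]C1CCC1`, a carbene, C3 is bonded to O7 and C8 alone. The product `C[O:7]/[CH:3]=[CH:8]\C1CCC1` is an enol ether. H8 passes from C8 to C3. The H8-C3 bond forms and the H8-C8 bond breaks, while C8-C3 rises to a double bond. On the product side C3 bears the former H8 beside O7, and C8 bears one hydrogen beside the cyclobutyl group. Across the new double bond, the methoxy group and the cyclobutyl group stand cis as drawn.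

Both levels are run on one set of geometries, from B3LYP-D3(BJ)/def2-SVP; a reaction energy is the difference between the reactant and the product, each at its lowest located minimum; the energies are electronic, in the gas phase. The reaction energy of this step is -42.5 kcal/mol at B3LYP-D3(BJ)/def2-SVP, -38.9 kcal/mol at ωB97M-V/def2-TZVP; that is a shift of +3.6 kcal/mol. Within the class, over 117 counted steps, the shift has its median at +3.7 kcal/mol; +2.6 kcal/mol to +5.4 kcal/mol holds eight of ten; among those counted, this step lies inside that span. On a further step of the class, the estimate of the reaction energy at ωB97M-V/def2-TZVP is the value at B3LYP-D3(BJ)/def2-SVP plus 3.7 kcal/mol, allowing 1.7 kcal/mol, that span's farthest reach from its median; what the margin covers is the shift's spread among the counted steps, not the error of either level. This step by the rule: -42.5 kcal/mol plus 3.7 kcal/mol comes to -38.8 kcal/mol; the calculation at ωB97M-V/def2-TZVP has -38.9 kcal/mol, 0.1 kcal/mol away, inside the margin.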